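Which bonds have to break in `COC(=O)[C:4]1=[C:9](OC(C)=O)[O:5][C:7](=[O:6])[C:1]1=[O:3]>>COC(=O)[C:4]([C:9](OC(C)=O)=[O:5])=[C:1]=[O:3].[C-:7]#[O+:6]`, and what is each molecule on the two sides?

As drawn, from left to right, this step is a loss of carbon monoxide from a furan-2,3-dione to an alpha-oxoketene.

Two bonds break, O5-C7 and C7-C1, and both of them end at C7. The product side holds no new bond between atoms that were apart in the reactant; the other changes are changes of bond order between neighbours.

Now look at the reactant, `COC(=O)[C:4]1=[C:9](OC(C)=O)[O:5][C:7](=[O:6])[C:1]1=[O:3]`, a five-membered ring with a single oxygen in it. That ring oxygen, O5, is bonded to C9 and to C7. C7 is a carbonyl carbon, with O6 as its oxygen, and its other ring neighbour is C1. C1 is a ketone carbon bearing O3, and it is joined to C4. C4 and C9 share the ring's double bond. Outside the ring, C4 bears a methyl ester group, and C9 bears an acetoxy group through that group's single-bonded oxygen.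

One product is carbon monoxide, `[C-:7]#[O+:6]`, made of C7 and O6. C7-O6 rises to a triple bond, and the drawing puts a formal negative charge on C7 and a formal positive charge on O6.

The other product, `COC(=O)[C:4](=[C:1]=[O:3])[C:9](=[O:5])OC(C)=O`, is an open chain. O5-C9 rises to a double bond, and C9 becomes a carbonyl carbon. C4-C9 drops to a single bond. C1-C4 rises to a double bond, and C1 is now the ketene carbon, double-bonded to both C4 and O3.

Each reaction energy is taken between the separate, relaxed molecules of the two sides; the two levels differ in how the energy is computed, not in the structures: the geometries are those of B3LYP-D3(BJ)/def2-SVP; electronic energies in the gas phase are used throughout.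

At B3LYP-D3(BJ)/def2-SVP this step's reaction energy is 11.4 kcal/mol; at B3LYP-D3(BJ)/def2-TZVP it is 5.1 kcal/mol: the reaction energy shifts by -6.3 kcal/mol.

Within the class, over 350 counted steps, the same change of level shifts the reaction energy by -6.6 kcal/mol in the median, by -7.7 kcal/mol to -6.1 kcal/mol in eight of ten; among those counted, this step lies inside that span.

With a further step of this class in hand, the reaction energy at B3LYP-D3(BJ)/def2-TZVP is estimated as the one at B3LYP-D3(BJ)/def2-SVP less 6.6 kcal/mol, give or take 1.1 kcal/mol (how far that span reaches from its median); what the margin covers is the shift's spread among the counted steps, not the error of either level.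

For this step the rule yields 11.4 kcal/mol less 6.6 kcal/mol, that is 4.8 kcal/mol, where B3LYP-D3(BJ)/def2-TZVP gives 5.1 kcal/mol; the two values lie 0.3 kcal/mol apart, inside the margin.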